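Take the reaction as drawn, and let your eye go to the groups on the reacting atoms: `O=[c:7]1[o:1][c:4](-c2ccc(-c3cccc(F)c3)cc2)[n:8][s:3]1>>O=[C:7]=[O:1].Fc1cccc(-c2ccc([C:4]#[N+:8][S-:3])cc2)c1`. As drawn, from left to right, this step is a loss of carbon dioxide from a 1,3,4-oxathiazol-2-one to a nitrile sulfide.

What sits on C4? A biaryl group: a benzene ring joined directly to C4, carrying a second benzene ring at its para position, and that outer ring has a fluorine meta to the link between the two rings. What sits on C7? A carbonyl oxygen outside the ring, the one oxygen in the drawing without a label. Now count the molecules. On the left you have one, and its five-membered ring holds oxygen, nitrogen and sulfur. On the right you have two. One is carbon dioxide, built from C7, O1 and the carbonyl oxygen. The other is the nitrile sulfide, an open chain of C4, N8 and S3 with the biaryl group at its carbon end.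

Which bonds are gone? C4-O1 breaks, and S3-C7 breaks. O1 stands between C4 and C7 in the ring, and it leaves with C7. Which bonds are new? Between atoms that were apart, none forms. C7-O1 rises to a double bond, which gives C7 two double bonds to oxygen. C4-N8 is drawn as a triple bond on the right. What about charges? The left side is drawn without any, and on the right N8 bears a formal plus and S3 a formal minus, within the one molecule.

The class is one in which one molecule becomes two; both reaction energies are taken between the separate, relaxed molecules of the two sides, the reactant side's energy being taken off the product side's; the geometries, the harmonic frequencies and the energies all come from one level, B3LYP-D3(BJ)/def2-SVP in the gas phase; each species counts as an ideal gas at 1 atm, 298.15 K. This step's reaction energy: 14.5 kcal/mol in electronic energy, 0.4 kcal/mol in free energy; the correction is -14.1 kcal/mol. -12.8 kcal/mol is the entropy term by itself: splitting one molecule into two trades vibration for translation and rotation; beside the entropy term stands -1.3 kcal/mol of zero-point energy and thermal enthalpy. Taking every class together, over 8,144 computed steps in which one molecule becomes two, none larger than 24 non-hydrogen atoms, the corrections centre on a median of -15.1 kcal/mol, with four in five between -17.1 kcal/mol and -13.3 kcal/mol; for a similar step of a class not counted here: take 15.1 kcal/mol off its electronic reaction energy; margin 2.0 kcal/mol. That margin comes from the steps counted, most of which lose a small molecule, and does not hold for every class: many steps that split a molecule take off about 18 kcal/mol. Among 261 counted steps of this class the median correction is -14.0 kcal/mol; -14.4 kcal/mol to -13.8 kcal/mol holds four in five; the step told here stands inside that range. On a further step of the class the estimate of the reaction energy in free energy is its electronic reaction energy less 14.0 kcal/mol, give or take 0.4 kcal/mol, that range's farthest reach from its median; neither margin says how accurate a reaction energy is at this level: each measures the spread of the correction. This step by the coarser rule: -0.6 kcal/mol, against 0.4 kcal/mol from the calculation, a gap of 1.0 kcal/mol, inside that rule's margin of 2.0 kcal/mol. With the class known, 14.5 kcal/mol less 14.0 kcal/mol comes to 0.5 kcal/mol, which leaves 0.1 kcal/mol to the computed 0.4 kcal/mol, inside the class's margin of 0.4 kcal/mol; here the class's rule comes nearer.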